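The forecaster could see the two molecules, the bonds that change, the level of theory and the medium. It could see nothing of what the calculation returned: no energy, no length, no charge. The step as drawn is `[CH4:6].C#C[NH:3][C:7]#C>>C#[C:7][CH3:6].C#C[NH2:3]`. Partner A is `[CH4:6]`, which bears H6 and C6, and partner B is `C#C[NH:3][C:7]#C`, which bears N3 and C7. The products are `C#[C:7][CH3:6]` and `C#C[NH2:3]`. Read off the structures, C6-H6 and N3-C7 break while C6-C7 and N3-H6 form. H6 passes from C6 to N3, and C6 takes the place of N3 on the alkyne carbon C7. At the transition state the reacting atoms form a ring of four atoms.

What should such a step cost, and what should its transition state look like? The forecaster pictured a concerted four-centre exchange across saturated sigma bonds. It reasoned that such a step should be very costly because the four atoms would have to sit in a tight ring. It thought the hydrogen would be shared by two centres that would each hold it poorly. The forecaster also reasoned that the directional orbitals of a carbon-hydrogen bond would be poorly suited to donate into a carbon-nitrogen antibonding orbital. It guessed a barrier of the height that uncatalysed sigma-bond metathesis would typically have. For so tight an arrangement the forecaster expected a central transition state. It expected both breaking bonds to be stretched at that point. C6-H6 should lengthen toward a bridging hydrogen, and N3-C7 should stretch too.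

How long is the carbon-hydrogen bond of methane at the saddle point? The calculation places C6-H6 at 1.10 Å at the reactant end of the path and C6-H6 at 1.44 Å at the transition state. The forecast of 1.42 Å for C6-H6 is 0.02 Å shorter than the calculated value and counts as a hit.

The bond that links nitrogen to the alkyne carbon is the next question. The optimised structure has N3-C7 at 1.35 Å at the reactant end of the path and N3-C7 at 1.49 Å at the transition state. The forecast of 1.95 Å for N3-C7 is 0.46 Å longer than the calculated value.

And the two new bonds? The first of them shows C6-C7 at 1.88 Å and C6-C7 at 1.46 Å at the product end of the path. The second shows N3-H6 at 1.29 Å at the transition state and N3-H6 at 1.02 Å at the product end of the path.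

For a second measure of the saddle point, bond orders are Wiberg bond orders in the IAO basis and charges are IAO charges, at B3LYP-D3(BJ)/def2-SVP. How far has each bond come by then? C6-H6 has made 68% of its change in bond order at the transition state, and N3-C7 has made 25% of its change in bond order. C6-C7 has made 49% of its change in bond order, and N3-H6 has made 47% of its change in bond order. On average the four forming and breaking bonds stand at 47% of their change in bond order. As to the look of the transition state, the blind forecast that the transition state would be central holds: the transition state is central.

What do the bonds carry at that point, and in what course do they change? Among the breaking pair, the bond order of C6-H6 at the transition state, 0.31, is smaller than that of N3-C7, 0.86. Among the forming pair, the bond order of N3-H6 at the transition state, 0.42, is smaller than that of C6-C7, 0.53. Along the path the bonds change in one stage. For the two bonds that break, along the path N3-C7 lags behind C6-H6.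

Does charge pass between the two molecules? On the travelling hydrogen the calculation has a charge of 0.14 e on H6 at the reactant end of the path and a charge of 0.30 e on H6 at the transition state. Counted by molecule, partner A has given up 0.18 e of charge at the transition state, and partner B has taken up 0.18 e of charge at the transition state.

Which pair of frontier orbitals lies closer? Partner A brings the HOMO of partner A at -10.6 eV at B3LYP-D3(BJ)/def2-SVP and the LUMO of partner A at 1.9 eV at B3LYP-D3(BJ)/def2-SVP. Partner B brings the HOMO of partner B at -6.1 eV at B3LYP-D3(BJ)/def2-SVP and the LUMO of partner B at 0.3 eV at B3LYP-D3(BJ)/def2-SVP. The gap from the HOMO of partner B to the LUMO of partner A at B3LYP-D3(BJ)/def2-SVP, 8.0 eV, is smaller than the gap from the HOMO of partner A to the LUMO of partner B at B3LYP-D3(BJ)/def2-SVP, 10.9 eV.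

That leaves the energy, and with it the convention for every figure below: what follows is electronic energy at ωB97M-V/def2-TZVP on geometries from B3LYP-D3(BJ)/def2-SVP in the gas phase wherever nothing else is named, with each barrier counted from the complex of the two partners. Between the two ends of the path stands a reaction energy of -12.7 kcal/mol in electronic energy between the minima at the two ends of the path at ωB97M-V/def2-TZVP//B3LYP-D3(BJ)/def2-SVP in the gas phase.

What does it take to bring the partners into their saddle-point shapes? The electronic distortion energy of partner A at B3LYP-D3(BJ)/def2-SVP in the gas phase, 44.3 kcal/mol, is larger than that of partner B, 36.5 kcal/mol. The 44.3 kcal/mol of electronic energy to distort partner A, the 36.5 kcal/mol of electronic energy to distort partner B and the electronic interaction energy of 14.7 kcal/mol between them add up to the barrier of 95.5 kcal/mol in electronic energy above the separated molecules at B3LYP-D3(BJ)/def2-SVP in the gas phase.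

How high is the step from the complex? The answer in the calculation is a barrier of 98.9 kcal/mol in electronic energy above the complex of the two partners at ωB97M-V/def2-TZVP//B3LYP-D3(BJ)/def2-SVP in the gas phase. The blind forecast of 72.0 kcal/mol for the barrier in electronic energy above the complex of the two partners at ωB97M-V/def2-TZVP//B3LYP-D3(BJ)/def2-SVP in the gas phase lies 26.9 kcal/mol under the calculated value.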